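In `[H]/N=[C:7](\C)[C:5](C)(C)/[N:1]=[CH:4]\C>>[H]/N=[C:7](C)/[N+:1](=[CH:4]/C)[C-:5](C)C`, the bond C7-N1 has to be made and the bond C5-C7 has to be broken. A carbon-nitrogen bond forms and a carbon-carbon bond breaks: this step and the other members of its class, steps that start from one molecule, taken from two public data sets and computed anew, share this pattern of bonds. In the steps of one class the same bonds change and the same ones share an atom; the members have at most 10 non-hydrogen atoms. The reactant is an open-chain, uncharged molecule with two imine units. In one of them, C7 is double-bonded to a nitrogen that carries a hydrogen, and it also bears a methyl group. Its third neighbour is C5, a saturated carbon that bears two methyl groups and is bonded to N1. N1 belongs to the other imine unit and is double-bonded to C4, which bears a hydrogen and a methyl group. The atoms C7, C5 and N1 stand in a row, with C5 in the middle. At the saddle point, three of the four labelled atoms form a ring and the fourth lies outside it. What is new in the product is the link from C7 to N1: N1 now has the three carbon neighbours C4, C5 and C7 and a formal positive charge, while C5, left with its two methyl groups and N1, bears a formal negative charge. In this class one molecule passes through the saddle point; level, geometries and harmonic frequencies: B3LYP-D3(BJ)/def2-SVP, gas phase; both barriers count from the minimum at the reactant end of the path. Vibrations keep half a quantum each even at absolute zero: the zero-point energy; its change on the way to the saddle point goes into the barrier. With zero-point energy the barrier of this step reads 56.6 kcal/mol, in electronic energy 58.9 kcal/mol: they differ by the correction, -2.3 kcal/mol. Counted over 250 of the class's steps, the correction has a median of -2.1 kcal/mol; the middle four fifths reach from -3.1 kcal/mol to -1.7 kcal/mol; the step told here lies inside that range. A margin of 1.0 kcal/mol around the electronic barrier less 2.1 kcal/mol took in at least four in five of these steps: keep it for a further step. 58.9 kcal/mol less 2.1 kcal/mol leaves 56.8 kcal/mol; computed: 56.6 kcal/mol; the gap, 0.2 kcal/mol, lies inside the margin.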